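Start with what is drawn. In `C[C:8](C)=[CH:6]C=O` the alkene carbon C8 bears two methyl groups, while its neighbour C6 bears one hydrogen and the formyl group. In `[CH:4]#[N+:7][NH-:2]` the carbon end C4 bears one hydrogen and is joined to N7, which carries a formal positive charge; the other end, N2, bears one hydrogen and a formal negative charge. What has to be settled at the outset is the number of ways these ends can meet. There are two. On the formyl-bearing carbon at nitrogen path, C4-C8 and N2-C6 form, giving `C[C:8]1(C)[CH:4]=[N:7][NH:2][C@H:6]1C=O`. On the formyl-bearing carbon at carbon path, C4-C6 and N2-C8 form, giving `C[C:8]1(C)[NH:2][N:7]=[CH:4][C@@H:6]1C=O`. Either way two bonds form, C6-C8 drops to a single bond, C4-N7 drops to a double bond, and a ring of five atoms closes. C6, with its formyl group, ends up bonded to N2 in one product and to C4 in the other; C8, with its two methyl groups, takes the remaining partner.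

What could one foresee from these drawings alone? The forecaster reasoned that orbital density would pair C4 with C8 and N2 with C6. The forecaster assumed that the bond from C4 would form at short range and the bond from N2 at long range. The forecaster judged that the cost of pushing C4 into a carbon with two methyl groups would outweigh the orbital preference. The forecaster expected that the formyl-bearing carbon at carbon path would have the lower barrier.

What follows is electronic energy at ωB97M-V/def2-TZVP on geometries from B3LYP-D3(BJ)/def2-SVP in the gas phase wherever nothing else is named, with each barrier counted from the separated molecules. The blind forecast that the formyl-bearing carbon at carbon path would have the lower barrier does not hold: the barrier in electronic energy above the separated molecules at ωB97M-V/def2-TZVP//B3LYP-D3(BJ)/def2-SVP in the gas phase on the formyl-bearing carbon at nitrogen path, 6.4 kcal/mol, and that on the formyl-bearing carbon at carbon path, 6.2 kcal/mol, are about the same.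

What do the two saddle points look like? Two terms need defining here: by bond order is meant the Wiberg bond order in the IAO basis, by charge the IAO charge, at B3LYP-D3(BJ)/def2-SVP. In the pairing of C4 with C8, the optimised structure has C4-C8 at 2.17 Å and N2-C6 at 2.59 Å at the transition state of the formyl-bearing carbon at nitrogen path. Which of those two contacts has come further? C4-C8 is further along than N2-C6 at the transition state of the formyl-bearing carbon at nitrogen path. Next comes the pairing of C4 with C6, whose saddle point shows C4-C6 at 2.40 Å and N2-C8 at 2.23 Å at the transition state of the formyl-bearing carbon at carbon path. The forecaster's guess of a short bond from C4 and a long one from N2 does not hold on this path. How far along the whole reaction do these structures stand? The transition state is early in both paths.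

What must be known now is whether the two barriers can be told apart. As computed, the barrier in electronic energy above the separated molecules at ωB97M-V/def2-TZVP//B3LYP-D3(BJ)/def2-SVP in the gas phase of the formyl-bearing carbon at carbon path and that of the formyl-bearing carbon at nitrogen path lie 0.2 kcal/mol apart, which counts as about the same. The formyl-bearing carbon at carbon path and the formyl-bearing carbon at nitrogen path lie too close to name a winner.

Where, then, do the two saddle points differ? Charge is one place to look. The two paths are about the same in the charge on C4 and the charge on N2, all at the transition state. That leaves the two alkene carbons. In the pairing of C4 with C8, the calculation places a charge of 0.08 e on C8 at the transition state of the formyl-bearing carbon at nitrogen path beside a charge of -0.22 e on C6. In the pairing of C4 with C6, it places a charge of -0.24 e on C6 at the transition state of the formyl-bearing carbon at carbon path beside a charge of 0.10 e on C8.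

What of the products, with their two ring arrangements? In the calculation, the reaction energy in electronic energy between the separate, relaxed molecules of the two sides at ωB97M-V/def2-TZVP//B3LYP-D3(BJ)/def2-SVP in the gas phase on the formyl-bearing carbon at carbon path, -64.7 kcal/mol, is lower than that on the formyl-bearing carbon at nitrogen path, -63.4 kcal/mol. One question remains: does the comparison of barriers hang on the method? By the calculation, the barrier in electronic energy above the separated molecules at B3LYP-D3(BJ)/def2-SVP in the gas phase on the formyl-bearing carbon at nitrogen path, 2.7 kcal/mol, and that on the formyl-bearing carbon at carbon path, 3.2 kcal/mol, are about the same.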